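A: The bonds to make in `c1ccc([C:4](/[CH:5]=[CH:9]/COC[CH:1]=[CH2:6])=[CH2:3])nc1>>c1ccc([C:4]2=[CH:5][C@H:9]3COC[C@@H:1]3[CH2:6][CH2:3]2)nc1` are C9-C1 and C3-C6, and no bond breaks outright. C5-C4 rises to a double bond, and C9-C5, C4-C3 and C1-C6 each drop to a single bond.

B: Name the step for me.

A: The step drawn here, read from left to right, is an intramolecular Diels-Alder reaction.

B: Then place the atoms.

A: C3, C4, C5 and C9 are the four carbons of the diene, with C3 as its methylene end. The pyridine ring stands on C4, joined through the carbon next to its nitrogen. C1 and C6 carry the remaining double bond, and C6 is a methylene end too. C9 and C1 are linked through a methylene, an oxygen and a methylene.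

B: And the rings in the drawn product.

A: A six-membered carbocycle is fused to a five-membered ring that holds the oxygen. The pyridine ring is a substituent on the carbocycle, on a carbon of its one remaining double bond. C9 and C1 are the two stereocentres, and they make up the ring fusion.

B: What do the numbers refer to?

A: Unless something else is named, an energy here is an electronic energy at B3LYP-D3(BJ)/def2-SVP in the gas phase, and a barrier is counted from the minimum at the reactant end of the path. By bond order is meant the Wiberg bond order in the IAO basis.

B: Give me C3-C6 and C9-C1 at a point on the climb.

A: 26% into the stretch of the path in which the bonds change, the electronic energy at B3LYP-D3(BJ)/def2-SVP in the gas phase stands at 15.0 kcal/mol above the minimum at the reactant end of the path; C9-C1 is 2.44 Å long (bond order 0.13), C3-C6 is 2.50 Å long (0.15).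

B: Where does the transition state lie?

A: The transition state comes at 45% of the stretch of the path in which the bonds change, and judged by how far the bond changes have come, the transition state is early.

B: How high is it?

A: The calculation gives a 17.9 kcal/mol barrier in electronic energy above the minimum at the reactant end of the path at B3LYP-D3(BJ)/def2-SVP in the gas phase, and beside it stands a 22.8 kcal/mol barrier in electronic energy above the minimum at the reactant end of the path at ωB97M-V/def2-TZVP//B3LYP-D3(BJ)/def2-SVP in the gas phase.

B: Do C3-C6 and C9-C1 change together or one after the other?

A: At the transition state, C3-C6 and C9-C1 are about equally far along. C3-C6 reaches half of its change at 53% of the stretch of the path in which the bonds change, and C9-C1 reaches half of its change at 58% of that stretch.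

B: How many stages does the path have?

A: The path has a single stage.

B: Stay with C9-C1 and C3-C6 on the other side of the transition state.

A: 75% into the stretch of the path in which the bonds change, the electronic energy at B3LYP-D3(BJ)/def2-SVP in the gas phase stands at 1.1 kcal/mol above the minimum at the reactant end of the path; C9-C1 is 1.94 Å long (bond order 0.72), C3-C6 is 1.91 Å long (0.82). The point at 75% of that stretch is not the path's end: its energy stands 38.9 kcal/mol above the minimum at the product end of the path. The calculation finds a reaction energy in electronic energy between the minima at the two ends of the path at B3LYP-D3(BJ)/def2-SVP in the gas phase that comes to -37.8 kcal/mol.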